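`Br/[CH:7]=[CH:2]/[CH:6]=[CH2:5].C/[CH:3]=[CH:1]/C=O`

The ring in which the bonds change has six atoms, C3, C1, C7, C2, C6 and C5, and the reaction as drawn is `Br/[CH:7]=[CH:2]/[CH:6]=[CH2:5].C/[CH:3]=[CH:1]/C=O>>C[C@H:3]1[CH2:5][CH:6]=[CH:2][C@@H:7](Br)[C@@H:1]1C=O`.

As drawn, from left to right, this step is a Diels-Alder reaction.

The structures settle what has to happen. C5-C3 forms and C7-C1 forms, closing a six-membered carbon ring. C6-C2 rises to a double bond, while C5-C6, C2-C7 and C3-C1 each drop to a single bond. In the product, C7 carries the bromine, C1 the formyl group and C3 the methyl group. The transition state in this calculation is exo, with the formyl group as reference group, and s-cis.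

What is the barrier of this step, and does one saddle point carry one number or several? Before any value can stand, its terms have to be named: what follows is electronic energy at ωB97M-V/def2-TZVP on geometries from B3LYP-D3(BJ)/def2-SVP in the gas phase, with each barrier counted from the separated molecules, wherever nothing else is named. On those terms the step faces a barrier of 18.9 kcal/mol at ωB97M-V/def2-TZVP//B3LYP-D3(BJ)/def2-SVP in the gas phase, in electronic energy, above the separated molecules.

From where else can the count begin? The two partners also form a complex, and that minimum is a starting point of its own. Counted from there, the same saddle point carries a barrier of 20.6 kcal/mol at ωB97M-V/def2-TZVP//B3LYP-D3(BJ)/def2-SVP in the gas phase, in electronic energy, above the complex of the two partners. The level of the geometry offers the same comparison of the two zeros. Counted from the complex of the two partners the barrier in electronic energy at B3LYP-D3(BJ)/def2-SVP in the gas phase is 4.4 kcal/mol higher than counted from the separated molecules. Keep basis-set superposition in mind: with a double-zeta basis, partners that sit close use each other's basis functions, so the complex and the saddle point both come out a few kcal/mol too low relative to the separated molecules.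

What do other levels make of the same geometries? Here the barrier in electronic energy above the separated molecules in the gas phase, always with the saddle point and the minima on both sides as optimised at B3LYP-D3(BJ)/def2-SVP, comes to 11.7 kcal/mol at B3LYP-D3(BJ)/def2-SVP, 16.1 kcal/mol at B3LYP-D3(BJ)/def2-TZVP, 14.0 kcal/mol at M06-2X/6-31G(d), 19.8 kcal/mol at ωB97X-D/def2-TZVP and 18.9 kcal/mol at ωB97M-V/def2-TZVP. Set against the level of the geometry, going from B3LYP-D3(BJ)/def2-SVP to B3LYP-D3(BJ)/def2-TZVP//B3LYP-D3(BJ)/def2-SVP, in electronic energy in the gas phase, raises the barrier, counted from the separated molecules, by 4.4 kcal/mol. Against the same reference, going from B3LYP-D3(BJ)/def2-SVP to M06-2X/6-31G(d)//B3LYP-D3(BJ)/def2-SVP, in electronic energy in the gas phase, raises the barrier, counted from the separated molecules, by 2.3 kcal/mol. The last comparison runs alike: going from B3LYP-D3(BJ)/def2-SVP to ωB97X-D/def2-TZVP//B3LYP-D3(BJ)/def2-SVP, in electronic energy in the gas phase, raises the barrier, counted from the separated molecules, by 8.1 kcal/mol.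

What happens to the barrier once a continuum surrounds the molecules? In the calculation, the barrier, counted from the separated molecules, rises by 1.9 kcal/mol on the way from the gas phase into a conductor-like polarizable continuum model of acetonitrile, at B3LYP-D3(BJ)/def2-SVP, in electronic energy. With the second model of that solvent, the barrier, counted from the separated molecules, rises by 1.7 kcal/mol on the way from the gas phase into the SMD (solvation model based on density) continuum model of acetonitrile, at B3LYP-D3(BJ)/def2-SVP, in electronic energy. For the other solvent, the barrier, counted from the separated molecules, moves by 1.0 kcal/mol on the way from the gas phase into a conductor-like polarizable continuum model of toluene, at B3LYP-D3(BJ)/def2-SVP, in electronic energy: the two values count as about the same. Its second model completes the comparison: the barrier, counted from the separated molecules, rises by 1.3 kcal/mol on the way from the gas phase into the SMD (solvation model based on density) continuum model of toluene, at B3LYP-D3(BJ)/def2-SVP, in electronic energy.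

Where does the step lead, once the ring is closed?

The step has a -40.6 kcal/mol reaction energy at ωB97M-V/def2-TZVP//B3LYP-D3(BJ)/def2-SVP in the gas phase, in electronic energy, between the minima at the two ends of the path. It also shows a -37.2 kcal/mol reaction energy at B3LYP-D3(BJ)/def2-SVP in the gas phase, in electronic energy, between the minima at the two ends of the path.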